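A forecaster given this step could see the structures, the bonds that change, the level and the medium. What it could not see was any number from the calculation: no energy, no length, no bond order. The step it faced is `Cl[C:9]1=[CH:8]C[CH:7]=[CH:4]1.CCC/[CH:3]=[N:6]/C>>CCC[C@@H:3]1[C@H:8]2C[C@H:7]([CH:4]=[C:9]2Cl)[N:6]1C`.

As drawn, from left to right, this step is a hetero-Diels-Alder reaction of a diene with a heterodienophile.

Partner A is `Cl[C:9]1=[CH:8]C[CH:7]=[CH:4]1`, which bears C4, C7, C8 and C9, and partner B is `CCC/[CH:3]=[N:6]/C`, which bears C3 and N6. Partner A is a five-membered ring with chlorine on C9, and a ring methylene group links C8 and C7. Partner B carries a propyl group on C3 and a methyl group on N6. Two bonds form, C8-C3 and C7-N6, and a bridged bicyclic amine closes. In the drawn product C9-C4 rises to a double bond. C8-C9 drops to a single bond, C4-C7 drops to a single bond and C3-N6 drops to a single bond.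

The forecaster reasoned that a partner with only alkyl groups on carbon and nitrogen would be poorly activated. It judged that the chlorine on C9 would have a small net effect on reactivity. The forecaster inferred that neither partner would be strongly polarized and that the barrier should be on the high side for a cyclic diene. The forecaster argued that the nitrogen lone pair and the electronegativity of nitrogen would make C7-N6 the laggard. It expected C8-C3 to be considerably more developed at the transition state. The forecaster pictured one bond advanced and the other trailing. It expected the ring geometry to lie between reactants and product, and it concluded that the transition state would be central.

Now the calculation. The path has a single stage, and its saddle point carries a single imaginary frequency of 506i cm-1. Unless the sentence names something else, read every energy as electronic energy at B3LYP-D3(BJ)/def2-SVP in the gas phase and every barrier as measured from the separated molecules. The climb to the saddle point comes out as a 21.5 kcal/mol barrier at B3LYP-D3(BJ)/def2-SVP in the gas phase, in electronic energy, above the separated molecules. The blind forecast of 25.0 kcal/mol for the barrier in electronic energy above the separated molecules at B3LYP-D3(BJ)/def2-SVP in the gas phase turned out 3.5 kcal/mol too high.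

What the saddle-point geometry costs each molecule is the next question. The electronic distortion energy of partner A at B3LYP-D3(BJ)/def2-SVP in the gas phase, 23.6 kcal/mol, is larger than that of partner B, 16.9 kcal/mol. Set against this stands an electronic interaction energy of -19.1 kcal/mol between the two distorted partners at the transition state at B3LYP-D3(BJ)/def2-SVP in the gas phase. The step as a whole comes to a reaction energy of -15.9 kcal/mol at B3LYP-D3(BJ)/def2-SVP in the gas phase, in electronic energy, between the separate, relaxed molecules of the two sides.

Now the carbon-carbon bond. The optimised structure has C8-C3 measuring 2.11 Å at the transition state. The forecast of 2.10 Å for C8-C3 turned out 0.01 Å too short, which counts as a hit. For the carbon-nitrogen bond the same structure has C7-N6 measuring 2.10 Å. The forecast of 2.40 Å for C7-N6 turned out 0.30 Å too long. For comparison, the path ends with C8-C3 measuring 1.57 Å at the product end of the path and C7-N6 measuring 1.49 Å.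

By bond order is meant the Wiberg bond order in the IAO basis, by charge the IAO charge. Within the four carbons of partner A the calculation has C9-C4 with a bond order of 1.43 at the transition state, C8-C9 with a bond order of 1.33 and C4-C7 with a bond order of 1.39. Partner B shows C3-N6 with a bond order of 1.41. The remaining question is the look of the saddle point as a whole, and the forming bonds speak to it. The bond order of C8-C3 at the transition state, 0.45, and that of C7-N6, 0.40, are about the same. Of the stretching of the two forming bonds in the imaginary mode, C8-C3 makes up 55%. C8-C3 stands at 47% of its change in bond order at the transition state, and C7-N6 stands at 42% of its change in bond order. The two bonds are more evenly developed than the forecaster expected. The two forming bonds have made 45% of their change in bond order on average. The blind forecast that the transition state would be central holds: the saddle point is central.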